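`CN(C)C(=O)[C:5]1=[CH:2][CH:1]=[CH:4][CH2:6][S:8](=O)(=O)[CH2:10]1`

Start with what sits around the sulfur. In the ring, S8 carries two oxygens and is bonded to two methylene carbons, C6 and C10. C10 is attached to C5, and C5 bears the dimethylamide group and a double bond to C2. C6 is attached to C4, which has a double bond to C1. The step as drawn is `CN(C)C(=O)[C:5]1=[CH:2][CH:1]=[CH:4][CH2:6][S:8](=O)(=O)[CH2:10]1>>CN(C)C(=O)[C:5](/[CH:2]=[CH:1]\[CH:4]=[CH2:6])=[CH2:10].O=[S:8]=O`. As drawn, from left to right, this step is a cheletropic loss of sulfur dioxide from a 2,7-dihydrothiepine 1,1-dioxide to a hexa-1,3,5-triene whose middle double bond is cis along the chain.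

Reading the drawing, C6-S8 breaks and C10-S8 breaks, and the sulfur goes off with its two oxygens. In the chain left behind, C5-C10 rises to a double bond, C6-C4 rises to a double bond and C1-C2 rises to a double bond. C4-C1 drops to a single bond and C2-C5 drops to a single bond.

From the structures alone, the forecaster pictured both carbon-sulfur bonds stretched at the saddle point with the new double bonds to C10 and C6 only partly formed. It reasoned that the sulfone group would bear negative charge well and stabilise the departing fragment. It expected the amide on C5 to accept electron density from the developing double bond at C10 and to lower the barrier slightly. For the whole step, the forecaster reasoned that two strong carbon-sulfur bonds would be traded for one extra carbon-carbon double bond. It expected stronger sulfur-oxygen bonds in free sulfur dioxide and the conjugation of the triene with the amide to offset part of that cost. The forecaster concluded that the step would be slightly uphill.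

The level is ωB97M-V/def2-TZVP//B3LYP-D3(BJ)/def2-SVP in the gas phase and the energies are given in electronic energy, unless something else is named; a barrier is counted from the reactant at its lowest located minimum. The calculation gives a 35.9 kcal/mol barrier in electronic energy above the reactant at its lowest located minimum at ωB97M-V/def2-TZVP//B3LYP-D3(BJ)/def2-SVP in the gas phase. The blind forecast of 26.0 kcal/mol for the barrier in electronic energy above the reactant at its lowest located minimum at ωB97M-V/def2-TZVP//B3LYP-D3(BJ)/def2-SVP in the gas phase came out 9.9 kcal/mol too low.

That figure is the bare electronic one. With zero-point energy included, the step shows a 33.0 kcal/mol barrier in electronic energy with zero-point energy above the reactant at its lowest located minimum at ωB97M-V/def2-TZVP//B3LYP-D3(BJ)/def2-SVP in the gas phase. The enthalpy of activation is the heat taken up at constant pressure when reactant goes to the saddle point. For this step the climb comes out as a 33.6 kcal/mol barrier in enthalpy above the reactant at its lowest located minimum at ωB97M-V/def2-TZVP//B3LYP-D3(BJ)/def2-SVP in the gas phase. Harmonic free energy gives a 31.6 kcal/mol barrier in free energy (harmonic, 1 atm) above the reactant at its lowest located minimum at ωB97M-V/def2-TZVP//B3LYP-D3(BJ)/def2-SVP in the gas phase. The molar standard state brings a 31.6 kcal/mol barrier in free energy (harmonic, 1 M) above the reactant at its lowest located minimum at ωB97M-V/def2-TZVP//B3LYP-D3(BJ)/def2-SVP in the gas phase. Treating the low modes after Grimme gives a 31.9 kcal/mol barrier in free energy (low modes after Grimme, 1 atm) above the reactant at its lowest located minimum at ωB97M-V/def2-TZVP//B3LYP-D3(BJ)/def2-SVP in the gas phase. Combining that treatment with the molar standard state yields a 31.9 kcal/mol barrier in free energy (low modes after Grimme, 1 M) above the reactant at its lowest located minimum at ωB97M-V/def2-TZVP//B3LYP-D3(BJ)/def2-SVP in the gas phase.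

Now the same geometries at other levels. With the saddle point and the minima on both sides kept as optimised at B3LYP-D3(BJ)/def2-SVP, the barrier in electronic energy above the reactant at its lowest located minimum in the gas phase comes to 19.6 kcal/mol at B3LYP-D3(BJ)/def2-SVP, 30.4 kcal/mol at ωB97X-D/6-311+G(d,p), 30.0 kcal/mol at ωB97X-D/def2-SVP, 34.7 kcal/mol at ωB97X-D/def2-TZVP and 35.9 kcal/mol at ωB97M-V/def2-TZVP. Each of the other levels can be set against the one that made the geometries. Set against B3LYP-D3(BJ)/def2-SVP, ωB97X-D/def2-SVP//B3LYP-D3(BJ)/def2-SVP raises the barrier, counted from the reactant at its lowest located minimum, by 10.4 kcal/mol, both in electronic energy in the gas phase. Set against B3LYP-D3(BJ)/def2-SVP, ωB97X-D/6-311+G(d,p)//B3LYP-D3(BJ)/def2-SVP raises the barrier, counted from the reactant at its lowest located minimum, by 10.8 kcal/mol, both in electronic energy in the gas phase. Set against B3LYP-D3(BJ)/def2-SVP, ωB97X-D/def2-TZVP//B3LYP-D3(BJ)/def2-SVP raises the barrier, counted from the reactant at its lowest located minimum, by 15.1 kcal/mol, both in electronic energy in the gas phase.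

Last comes where the step leads. The path ends with a 21.5 kcal/mol reaction energy in electronic energy between the minima at the two ends of the path at ωB97M-V/def2-TZVP//B3LYP-D3(BJ)/def2-SVP in the gas phase. The geometry's own level has a 13.8 kcal/mol reaction energy in electronic energy between the minima at the two ends of the path at B3LYP-D3(BJ)/def2-SVP in the gas phase. The two products apart show a 20.4 kcal/mol reaction energy in electronic energy between the separate, relaxed molecules of the two sides at ωB97M-V/def2-TZVP//B3LYP-D3(BJ)/def2-SVP in the gas phase. The blind forecast of 8.0 kcal/mol for the reaction energy in electronic energy between the separate, relaxed molecules of the two sides at ωB97M-V/def2-TZVP//B3LYP-D3(BJ)/def2-SVP in the gas phase came out 12.4 kcal/mol too low.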